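Consider the rearrangement `C[C:5]#[C:2][C@@H:1]1N[CH2:7]1>>C[CH:5]=[C-:2][C@@H:1]1N[CH+:7]1`, in which one hydrogen changes its carbon within a single molecule. The level is ωB97X-D3/def2-TZVP in the gas phase and the energies are given in electronic energy, unless something else is named; a barrier is counted from the reactant as the data set optimised it. The energies at ωB97X-D3/def2-TZVP are those of the data set of Grambow, Pattanaik and Green; the set checked that the motion of the imaginary mode fits the bonds that change and reports no path followed down from the saddle point; bond orders, charges and any energy named at B3LYP-D3(BJ)/def2-SVP are ours, on the data set's geometries. How high is the barrier of this step, and what kind of transition state does it have, judged by how far the forming and breaking bonds have come?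

The solution begins with the drawn structures. The reactant `C[C:5]#[C:2][C@H:1]1[CH2:7]N1` holds a three-membered ring of C1, a nitrogen atom and C7. C1 bears an alkyne arm, in which C2 is bonded to C1 and C5 bears a methyl group. H7 sits on C7. In the product `C[CH:5]=[C-:2][C@H:1]1[CH+:7]N1` the same hydrogen sits on C5. Two bonds are therefore redrawn: C7-H7 breaks and C5-H7 forms. The triple bond C5-C2 drops to a double bond. The product is drawn with a formal negative charge at C2 and a formal positive charge at C7. The atoms H7, C7, C1, C2 and C5 make up the ring of five atoms at the saddle point.

Where does the hydrogen stand between its two carbons? In the reactant there is a C7-H7 distance of 1.08 Å in the reactant as the data set optimised it. The saddle point shows 1.58 Å for C5-H7 and 1.49 Å for C7-H7 at the transition state. In the product there is a C5-H7 distance of 1.09 Å in the product as the data set optimised it.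

How far has each of the two bonds come? Bond orders are Wiberg bond orders in the IAO basis and charges are IAO charges, at B3LYP-D3(BJ)/def2-SVP on the data set's geometries. The calculation gives C5-H7 with a bond order of 0.40 at the transition state and C7-H7 with a bond order of 0.53. In shares of the whole change, C5-H7 has made 44% of its change in bond order, and C7-H7 has made 45% of its change in bond order. On which of the two is further along: at the transition state, C7-H7 and C5-H7 are about equally far along. What has become of the alkyne arm in the same picture? The calculation gives C5-C2 with a bond order of 2.22 at the transition state and C2-C1 with a bond order of 1.18. What kind of transition state is this, then? By these shares, this is a central transition state.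

Does the hydrogen carry charge with it? In the reactant the calculation gives H7 with a charge of 0.14 e in the reactant as the data set optimised it. At the saddle point it gives H7 with a charge of 0.10 e at the transition state.

How high does the saddle point stand? The calculation gives a barrier of 129.3 kcal/mol in electronic energy at ωB97X-D3/def2-TZVP in the gas phase (above the reactant as the data set optimised it). Where does the charge-separated product stand? For the two sides the calculation gives a reaction energy of 64.3 kcal/mol in electronic energy at ωB97X-D3/def2-TZVP in the gas phase (between the two sides as the data set optimised them). The way back has a reverse barrier of 65.0 kcal/mol in electronic energy at ωB97X-D3/def2-TZVP in the gas phase (above the product as the data set optimised it).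

The answer: a barrier of 129.3 kcal/mol in electronic energy at ωB97X-D3/def2-TZVP in the gas phase (above the reactant as the data set optimised it); a central transition state.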